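Let us put both partners on the board and read them as drawn. The first is `CC[N+:4](=[CH2:8])[O-:3]`. Its nitrogen N4 carries a formal positive charge, an ethyl group, a double bond to the methylene carbon C8 and a single bond to O3, which carries the formal negative charge. The second is `N#C[C:1](C#N)=[CH2:5]`. Here C1 bears two cyano groups and is doubly bonded to C5, a plain methylene end with nothing but hydrogens on it.

The product is `CC[N:4]1[CH2:8][C:1](C#N)(C#N)[CH2:5][O:3]1`, a saturated ring of five atoms. Going round it we meet N4, C8, C1, C5 and O3. Two bonds are new. C8-C1 forms, joining the methylene carbon of the first partner to the carbon that holds the two cyano groups. O3-C5 forms, joining the oxygen to the unsubstituted methylene end. Inside the partners, C8-N4 drops to a single bond, and C1-C5 drops to a single bond as well. The nitrogen and the oxygen are drawn without formal charges in the product.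

So much for the drawing. What we want to know now is this. Do the two new bonds change side by side along the path, or one after the other? Where on that path does the energy peak? And how high is the climb?

We need conventions before we walk the path. For the energies, the level is B3LYP-D3(BJ)/def2-SVP in the gas phase and the energies are given in electronic energy, unless something else is named; a barrier is counted from the complex of the two partners. For the bonding, the charges are IAO charges and the bond orders are of Wiberg's kind, in the IAO basis.

We start on the reactant side and look at the two gaps that have to close, carbon to carbon and oxygen to carbon. In the calculation, 25% into the stretch of the path in which the bonds change, the electronic energy at B3LYP-D3(BJ)/def2-SVP in the gas phase stands at 4.6 kcal/mol above the complex of the two partners; C8-C1 is 2.64 Å long (bond order 0.11), O3-C5 is 1.97 Å long (0.35).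

Next we move on to the middle of the stretch and look at the same two contacts again, with an eye on the energy as well. There, 50% into that stretch the energy stands at 7.3 kcal/mol; C8-C1 is 2.41 Å long (bond order 0.26), O3-C5 is 1.66 Å long (0.67).

Where does the top of the hill lie relative to these two points? According to the computed path, the transition state lies at 46% of the stretch of the path in which the bonds change.

Now the height. For the climb itself the calculation gives a barrier in electronic energy above the complex of the two partners at B3LYP-D3(BJ)/def2-SVP in the gas phase that comes to 7.4 kcal/mol. A single-point energy on the same geometries yields a barrier in electronic energy above the complex of the two partners at ωB97M-V/def2-TZVP//B3LYP-D3(BJ)/def2-SVP in the gas phase that comes to 7.3 kcal/mol.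

That leaves our question about the sequence of the two ring-closing bonds, and on this the computed bond orders speak: along the path C8-C1 lags behind O3-C5.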